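What does this step make, and which atoms join to make it? Begin with what sits at the reacting atoms in `C[CH:3]=[N+:4]=[N-:9].NC(=O)[CH:5]=[CH2:1]>>C[C@@H:3]1[N:4]=[N:9][C@@H:5](C(N)=O)[CH2:1]1`: C3 carries a methyl group and one hydrogen, C5 carries an amide group and one hydrogen, and C1 is a methylene end with its two hydrogens. As drawn, from left to right, this step is a 1,3-dipolar cycloaddition of a diazo compound to an alkene. On the left stand two molecules. One is the diazo compound, a chain of C3, N4 and N9 with a formal positive charge on N4 and a formal negative charge on N9. The other carries the double bond C1-C5 next to its amide group. On the right stands one molecule, a neutral ring of five atoms: C3, N4, N9, C5 and C1. Two bonds are new there: C3-C1 forms, and N9-C5 forms. No bond breaks as drawn. C3-N4 drops to a single bond, and C1-C5 drops to a single bond. Both C3 and C5 are drawn as stereocentres in the product. All energies are electronic energies in the gas phase; both levels are run on one set of geometries, from B3LYP-D3(BJ)/def2-SVP; each reaction energy is taken between the separate, relaxed molecules of the two sides. This step's reaction energy is -38.3 kcal/mol at B3LYP-D3(BJ)/def2-SVP and -33.7 kcal/mol at B3LYP-D3(BJ)/def2-TZVP: a shift of +4.6 kcal/mol. Within the class, over 719 counted steps, the shift has its median at +4.7 kcal/mol; +3.8 kcal/mol to +6.3 kcal/mol holds eight of ten; this step is among those counted and lies inside that span. As to a further step of the class, the reaction energy at B3LYP-D3(BJ)/def2-TZVP is estimated as the one at B3LYP-D3(BJ)/def2-SVP plus 4.7 kcal/mol, usually to within 1.6 kcal/mol, that span's farthest reach from its median; the margin is on the shift between the two levels alone, not on how accurate either level is. Worked on this step, -38.3 kcal/mol plus 4.7 kcal/mol makes -33.6 kcal/mol; the value computed at B3LYP-D3(BJ)/def2-TZVP is -33.7 kcal/mol; the difference, 0.1 kcal/mol, is inside the margin.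

How often such an estimate holds was counted on some computed cases of the class; for further cases it may hold less often.

For steps of this kind the more reliable ωB97M-V/def2-TZVP puts the reaction energy about 11 kcal/mol lower than B3LYP-D3(BJ)/def2-TZVP does, which would make it about -45 kcal/mol for this step.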